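All right, let us begin with what the drawing hands us: `Fc1ccccc1[C:5]#[N+:6][S-:1].FC(F)(F)[C:9]#[CH:7]>>Fc1ccccc1-[c:5]1[n:6][s:1][cH:7][c:9]1C(F)(F)F`. On the left, C5 carries a benzene ring with a fluorine on the ring carbon next to the point of attachment. C5 is triple-bonded to N6, which bears a positive formal charge, and N6 is bonded to S1, which bears a negative formal charge. In the alkyne, C9 carries the trifluoromethyl group and C7 carries a hydrogen. On the right stand two new bonds, C5-C9 and S1-C7. Counting S1, N6, C5, C9 and C7, the drawn product has a five-membered ring, in which the aryl group sits on C5, the trifluoromethyl group on the neighbouring C9, and the hydrogen on C7, next to S1.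

As drawn, from left to right, this step is a 1,3-dipolar cycloaddition of a nitrile sulfide to an alkyne.

We have one saddle point on the board. It and the minima on both sides were optimised at B3LYP-D3(BJ)/def2-SVP in gas phase, and each of the other levels is a single point on those geometries. What does going to each of those levels do to the barrier? How high is the barrier at each of them? And what becomes of the reaction energy?

We need a convention before any energy: unless something else is named, an energy here is an electronic energy at B3LYP-D3(BJ)/def2-SVP in the gas phase, and a barrier is counted from the separated molecules.

Let us take the shifts, one basis set after another, with the other functional at the end. For our first level, in electronic energy in the gas phase, the change from B3LYP-D3(BJ)/def2-SVP to B3LYP/6-31G(d)//B3LYP-D3(BJ)/def2-SVP raises the barrier, counted from the separated molecules, by 8.6 kcal/mol (this shift includes the effect of dropping the dispersion correction). For the second, in electronic energy in the gas phase, the change from B3LYP-D3(BJ)/def2-SVP to B3LYP-D3(BJ)/6-31G(d)//B3LYP-D3(BJ)/def2-SVP moves the barrier, counted from the separated molecules, by 0.5 kcal/mol, which counts as about the same. For the third, in electronic energy in the gas phase, the change from B3LYP-D3(BJ)/def2-SVP to B3LYP-D3(BJ)/def2-TZVP//B3LYP-D3(BJ)/def2-SVP raises the barrier, counted from the separated molecules, by 3.5 kcal/mol. And for the last, in electronic energy in the gas phase, the change from B3LYP-D3(BJ)/def2-SVP to ωB97X-D/6-311+G(d,p)//B3LYP-D3(BJ)/def2-SVP raises the barrier, counted from the separated molecules, by 5.4 kcal/mol.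

Now for the heights themselves, in the same order of levels, with the geometry's own level at the head. In the calculation, the barrier in electronic energy above the separated molecules in the gas phase, always with the saddle point and the minima on both sides as optimised at B3LYP-D3(BJ)/def2-SVP, comes to 2.8 kcal/mol at B3LYP-D3(BJ)/def2-SVP, 11.4 kcal/mol at B3LYP/6-31G(d), 3.3 kcal/mol at B3LYP-D3(BJ)/6-31G(d), 6.3 kcal/mol at B3LYP-D3(BJ)/def2-TZVP and 8.1 kcal/mol at ωB97X-D/6-311+G(d,p).

What about the two ends of the step, the separated molecules on the left and the drawn product on the right? The geometry's own level puts them at a -84.1 kcal/mol reaction energy in electronic energy between the separate, relaxed molecules of the two sides at B3LYP-D3(BJ)/def2-SVP in the gas phase. Our first level comes out with a -76.6 kcal/mol reaction energy in electronic energy between the separate, relaxed molecules of the two sides at B3LYP/6-31G(d)//B3LYP-D3(BJ)/def2-SVP in the gas phase. The second gives a -84.9 kcal/mol reaction energy in electronic energy between the separate, relaxed molecules of the two sides at B3LYP-D3(BJ)/6-31G(d)//B3LYP-D3(BJ)/def2-SVP in the gas phase. From the third we have a -80.3 kcal/mol reaction energy in electronic energy between the separate, relaxed molecules of the two sides at B3LYP-D3(BJ)/def2-TZVP//B3LYP-D3(BJ)/def2-SVP in the gas phase. The last gives a -86.4 kcal/mol reaction energy in electronic energy between the separate, relaxed molecules of the two sides at ωB97X-D/6-311+G(d,p)//B3LYP-D3(BJ)/def2-SVP in the gas phase.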